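What would someone think on seeing only `C1CC1[C@@H:8]1[O:1][CH2:7]1` and `C1CC1[CH2:8][O+:1]=[CH-:7]`? The forecaster thought of a closed-shell molecule passing into a species with a divalent carbon next to oxygen. The drawn structures carry that reading. In the reactant, O1, C7 and C8 make a ring of three atoms, and C8 bears the cyclopropyl group. In the product the ring is open, C8 holds two hydrogens, and C7 keeps one hydrogen and its link to O1. Three bonds are involved: C8-C7 breaks, C7-H7 breaks, and C8-H7 forms.

How was the height of the climb estimated? The forecaster reasoned that opening the ring would give some energy back, but that giving up an ordinary carbon-carbon bond to leave a divalent carbon would cost more. It expected the product to lie high above the reactant. From that the forecaster concluded that the transition state should look like the product. The forecaster argued that the carbon-carbon bond would have to be largely gone before the hydrogen could bridge to C8, and it expected the barrier to be high on that account. The cyclopropyl group was thought to help only slightly, while the oxygen lone pair was expected to carry the stabilisation at C7. As for the hydrogen, the forecaster pictured it somewhat closer to the receiving carbon than to the carbon it leaves.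

What must be known to test this? The geometry of the saddle point comes ahead of any energy. The reacting atoms C7, C8 and H7 form a ring of three atoms there, and the calculation gives lengths of 1.17 Å for C8-H7 and 1.59 Å for C7-H7 and 1.89 Å for C8-C7 at the transition state. For scale, the calculation gives a C7-H7 distance of 1.10 Å at the reactant end of the path and a C8-C7 distance of 1.47 Å. The new bond to hydrogen ends with a C8-H7 distance of 1.10 Å at the product end of the path. On the position of the hydrogen between the two carbons, C8-H7 at the transition state, 1.17 Å, is shorter than C7-H7, 1.59 Å.

Lengths alone do not tell how much bonding remains. A convention is needed here: by bond order is meant the Wiberg bond order in the IAO basis, by charge the IAO charge, at B3LYP-D3(BJ)/def2-SVP. With it, the calculation finds that C8-H7 stands at 74% of its change in bond order at the transition state, and that C7-H7 stands at 78% of its change in bond order. For the ring bond, C8-C7 stands at 70% of its change in bond order. Averaged, the three forming and breaking bonds have made 74% of their change in bond order on average. Is there any pause along the way? According to the calculation, the path runs in one stage.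

Which motion carries the molecule over the top? The saddle point has a single imaginary frequency of 457i cm-1, and of the stretching of the three forming and breaking bonds in the imaginary mode, C7-H7 makes up 84%.

Does charge pile up on the migrating hydrogen? The calculation puts 0.13 e on H7 at the reactant end of the path and 0.17 e on H7 at the transition state.

Now the energies, which need their frame stated: barriers are counted from the minimum at the reactant end of the path; unless something else is named they are given in electronic energy, in the gas phase, at M06-2X/def2-TZVP//B3LYP-D3(BJ)/def2-SVP. The calculation gives a reaction energy of 49.1 kcal/mol in electronic energy between the minima at the two ends of the path at M06-2X/def2-TZVP//B3LYP-D3(BJ)/def2-SVP in the gas phase. How much does the height of the barrier depend on the functional chosen? By the calculation, on this one geometry the barrier in electronic energy above the minimum at the reactant end of the path in the gas phase comes to 80.8 kcal/mol at B3LYP-D3(BJ)/def2-SVP, 78.3 kcal/mol at ωB97M-V/def2-TZVP and 80.2 kcal/mol at M06-2X/def2-TZVP.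

That leaves the four guesses to be held against these values. On the height: the blind forecast of 72.0 kcal/mol for the barrier in electronic energy above the minimum at the reactant end of the path at M06-2X/def2-TZVP//B3LYP-D3(BJ)/def2-SVP in the gas phase came out 8.2 kcal/mol too low. On the look of the saddle point: the blind forecast that the transition state would be late holds: this is a late transition state. On the bond being made: the blind forecast of 1.25 Å for C8-H7 at the transition state came out 0.08 Å too long, which counts as a hit. On the bond being given up: the forecast of 1.40 Å for C7-H7 came out 0.19 Å too short.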